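Look at the groups on the reacting atoms in `C[N+:3](C)([C@@H:7](CCc1ccco1)[CH3:8])[O-:6]>>c1coc(CC[CH:7]=[CH2:8])c1.C[N:3](C)[OH:6]`. As drawn, from left to right, this step is a Cope elimination. What sits on N3? Two methyl groups, O6 and C7, with a formal positive charge on N3 and a formal negative charge on O6: this is an amine oxide. What sits on C7? One hydrogen, the methyl carbon C8, N3, and a chain of two methylene groups that ends on a furan, a five-membered ring with one oxygen. C7 is a stereocentre as drawn. And C8? It carries three hydrogens, and H8 is one of them. Which bonds change? H8 passes from C8 to O6: H8-C8 breaks and H8-O6 forms. C7-N3 breaks as well, and C8-C7 rises to a double bond. The products are two molecules: `[CH2:8]=[CH:7]CCc1ccco1`, with C7 and C8 as the alkene at the end of the chain, and `C[N:3](C)[OH:6]`, a hydroxylamine in which O6 carries the former H8 and neither N3 nor O6 bears a formal charge. Every structure stays as optimised in the gas phase; a solvent model changes the energy alone; all barriers rest on electronic energies from B3LYP-D3(BJ)/def2-SVP; barriers are heights above the reactant at its lowest located minimum. For this step the calculation gives a barrier of 23.1 kcal/mol in a conductor-like polarizable continuum model of acetonitrile and of 21.8 kcal/mol in the SMD (solvation model based on density) continuum model of acetonitrile: the change of model shifts the barrier by -1.3 kcal/mol. In the class as counted, 64 steps, the shift of the barrier has -1.2 kcal/mol as its median and -1.6 kcal/mol to -0.8 kcal/mol as the span of eight in ten; this step, itself counted, lies within that span. For a further step that belongs to this class, take 1.2 kcal/mol off its barrier in the conductor-like model of acetonitrile to estimate the one in the SMD model of acetonitrile; the margin on that is 0.4 kcal/mol, the span's greatest distance from the median; such a margin leaves each model's own error aside. This step's barrier by the rule is 23.1 kcal/mol less 1.2 kcal/mol, which is 21.9 kcal/mol, beside 21.8 kcal/mol computed in the SMD model of acetonitrile, so that 0.1 kcal/mol lies between the two, inside the margin; the barrier in the conductor-like model of acetonitrile, left as it is, lies 1.3 kcal/mol from the value computed in the SMD model of acetonitrile. On the same geometries the more reliable ωB97M-V/def2-TZVP puts this step's gas-phase barrier 7.3 kcal/mol higher than B3LYP-D3(BJ)/def2-SVP does.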